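`COC(=O)c1ccc[c:5]([O:1]/[C:4](C)=[N:2]/C)c1>>COC(=O)c1ccc[c:5]([N:2](C)[C:4](C)=[O:1])c1`

`CCc1ccc[c:5]([O:1]/[C:4](C)=[N:2]/C)c1>>CCc1ccc[c:5]([N:2](C)[C:4](C)=[O:1])c1`

The two reactions shown share their class: either one, taken from left to right as drawn, is a Chapman rearrangement.

Same frame in both: a benzene ring, a chain of atoms hanging off ring carbon C5, a methyl on C4 and a methyl on N2. On the left-hand side, the methoxycarbonyl member and the ethyl member are both aryl imidates: C5 is tied to O1, O1 is singly bonded to C4, and C4 is double-bonded to N2, so the ring reaches the chain through oxygen. On the right-hand side, both are tertiary amides: N2 carries the ring, its methyl and C4, while C4 carries its methyl and O1 as a carbonyl oxygen, so the ring now reaches the chain through nitrogen.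

Bond changes, for both members alike: C5-N2 forms, a bond the left-hand side does not have, and C5-O1 breaks. O1-C4 rises to a double bond, and C4-N2 drops to a single bond.

The one changed group is the ring substituent: a methoxycarbonyl group in the methoxycarbonyl member, an ethyl group in the ethyl member. It stands further off, on neither a reacting atom nor a neighbour of one. One ring carbon lies between C5 and the ring carbon bearing the group, which puts it meta to C5 on each side of each reaction.

Two reaction energies within 1.0 kcal/mol of each other are too close to call; otherwise the more negative one is named as the lower; reactants and products keep the structures optimised at B3LYP-D3(BJ)/def2-SVP, where their harmonic frequencies are computed as well; one definition serves both members: right-hand side less left-hand side, taken between the reactant and the product, each at its lowest located minimum; neither the level nor the medium changes: each number is a reaction energy at B3LYP-D3(BJ)/def2-SVP in the gas phase; free energy is meant at 298.15 K, with each molecule as an ideal gas at 1 atm.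

In electronic energy the reaction energy of the methoxycarbonyl member is -20.6 kcal/mol and that of the ethyl member -21.4 kcal/mol; with a difference of 0.8 kcal/mol no lower member is named.

The methoxycarbonyl member's reaction energy in free energy amounts to -19.7 kcal/mol, the ethyl member's to -21.0 kcal/mol: the ethyl member is lower in reaction energy by 1.3 kcal/mol.

Subtracting the methoxycarbonyl member's reaction energy from the ethyl member's gives the energy of a formal exchange: the ethyl member's reaction forwards, the methoxycarbonyl member's backwards.

As the kind of energy changes, the methoxycarbonyl member's reaction energy shifts by +0.9 kcal/mol, the ethyl member's by +0.4 kcal/mol; that takes the difference from -0.8 kcal/mol to -1.3 kcal/mol: a change of 0.5 kcal/mol.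

Within the class (178 counted pairs from 132 reactions), a reaction energy shifts by 1.0 kcal/mol in the median, a difference by 0.5 kcal/mol (sizes only); eight in ten differences change by 0.9 kcal/mol at most; ranking is possible in electronic energy for 67 pairs: in free energy the ranking comes out the same in 55, opposite in none, too close to call in 12; the pairs counted for the class include this pair.

Given a further pair from this class, the difference in electronic energy serves as the estimate in free energy, to within 0.9 kcal/mol eight times out of ten; of the 67 ranked pairs the ranking survives in 55; one reaction energy alone shifts by 1.0 kcal/mol in the median, at least double the 0.5 kcal/mol of a difference; the counts compare one setting with the other and give no verdict on the harmonic treatment.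

This pair's own difference changes by 0.5 kcal/mol between the two settings, within the rule's 0.9 kcal/mol; in electronic energy no lower member can be named, while in free energy the ethyl member lies lower.

How often such an estimate holds was counted on some computed cases of the class; for further cases it may hold less often.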